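Start with what the drawing itself can tell: `O=C/[CH:4]=[CH:3]/[CH:5]=[CH:10]\[CH:9]=[C:7]=[O:1]>>O=C[C@@H:4]1[C:7](=[O:1])[CH:9]=[CH:10][CH:5]=[CH:3]1`. C4 carries the formyl group. C7 is the central carbon of the ketene, bonded to O1 and to C9. The chain runs from C4 through C3, C5, C10 and C9 to C7, and C7-C4 is the new bond. The product as drawn has a six-membered ring with a ketone and two carbon-carbon double bonds in it, and the formyl group stands on a ring carbon next to the ketone carbon. C3-C4 drops to a single bond, C5-C3 rises to a double bond, C10-C5 drops to a single bond, C9-C10 rises to a double bond, and C7-C9 drops to a single bond. The step drawn here, read from left to right, is a six-electron ring closure of a dienylketene to a cyclohexa-2,4-dienone.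

So much is bookkeeping, and it tells us nothing about energy. What has to be known? How high does the barrier stand, what is it counted from, does the number stay put when the level changes, and where does the step end up? A barrier quoted without its conventions means little, so those come now. Barriers are counted from the minimum at the reactant end of the path; unless something else is named they are given in electronic energy, in the gas phase, at ωB97M-V/def2-TZVP//B3LYP-D3(BJ)/def2-SVP.

At the saddle point in question, the formyl group is s-cis to the reacting C3-C4 double bond. On that footing the step has a 9.3 kcal/mol barrier in electronic energy above the minimum at the reactant end of the path at ωB97M-V/def2-TZVP//B3LYP-D3(BJ)/def2-SVP in the gas phase.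

A sceptic asks next how much of that figure belongs to the level. The test keeps every geometry fixed and changes only the energy evaluation. On the geometries optimised at B3LYP-D3(BJ)/def2-SVP, the saddle point's and those of the minima on both sides, the barrier in electronic energy above the minimum at the reactant end of the path in the gas phase comes to 6.4 kcal/mol at B3LYP-D3(BJ)/def2-SVP, 6.2 kcal/mol at B3LYP-D3(BJ)/6-31G(d), 9.3 kcal/mol at M06-2X/6-311+G(d,p), 9.9 kcal/mol at ωB97X-D/def2-TZVP and 9.3 kcal/mol at ωB97M-V/def2-TZVP.

That makes five figures for one saddle point, and each needs a reference. The reference here is the level on which the geometries themselves were optimised. How far does another level stand from it? Begin with the swap of basis set inside the same functional. In electronic energy in the gas phase, the change from B3LYP-D3(BJ)/def2-SVP to B3LYP-D3(BJ)/6-31G(d)//B3LYP-D3(BJ)/def2-SVP moves the barrier, counted from the minimum at the reactant end of the path, by 0.2 kcal/mol, which counts as about the same.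

Now a swap of both functional and basis set. In electronic energy in the gas phase, the change from B3LYP-D3(BJ)/def2-SVP to M06-2X/6-311+G(d,p)//B3LYP-D3(BJ)/def2-SVP raises the barrier, counted from the minimum at the reactant end of the path, by 2.9 kcal/mol.

One further swap of the same kind remains to be checked. In electronic energy in the gas phase, the change from B3LYP-D3(BJ)/def2-SVP to ωB97X-D/def2-TZVP//B3LYP-D3(BJ)/def2-SVP raises the barrier, counted from the minimum at the reactant end of the path, by 3.5 kcal/mol.

And where does the step lead, once the ring has closed? The closure shows a -23.4 kcal/mol reaction energy in electronic energy between the minima at the two ends of the path at B3LYP-D3(BJ)/def2-SVP in the gas phase. The step carries a -26.0 kcal/mol reaction energy in electronic energy between the minima at the two ends of the path at ωB97M-V/def2-TZVP//B3LYP-D3(BJ)/def2-SVP in the gas phase.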